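`FC(F)(F)[C:5]([CH:7]=[C:6]=[O:9])=[O:2].CS[C:3]#[CH:1]>>CS[c:3]1[o:2][c:5](C(F)(F)F)[cH:7][c:6](=[O:9])[cH:1]1`

`FC(F)(F)[C:5]([CH:7]=[C:6]=[O:9])=[O:2].Cl[C:3]#[CH:1]>>FC(F)(F)[c:5]1[cH:7][c:6](=[O:9])[cH:1][c:3](Cl)[o:2]1`

Read from left to right, both reactions drawn here are of one class: each is a [4+2] cycloaddition of an alpha-oxoketene with an alkyne to a 4H-pyran-4-one.

The methylthio member and the chloro member share one partner, the alpha-oxoketene: C5 carries the trifluoromethyl group and the carbonyl oxygen O2, and is joined through C7, which bears a hydrogen, to the ketene carbon C6 with its oxygen O9. The other partner in each is a terminal alkyne, with a hydrogen on C1 and the group that differs on C3. In both reactions two bonds form, O2-C3 and C6-C1, and they close a six-membered ring of O2, C3, C1, C6, C7 and C5. Neither reaction breaks a bond between two atoms. Within the new ring, O2-C5 drops to a single bond, C7-C6 drops to a single bond, C5-C7 rises to a double bond, and C3-C1, triple in the alkyne, is double in the product. The one change from member to member is the group on C3: a methylthio group, bound through sulfur, in the methylthio member, and a chlorine atom in the chloro member. That group stands directly on a reacting atom. C3 is one end of the new bond to O2. Each product is a pyranone, with the trifluoromethyl group on C5 and O9 on the ring carbon C6.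

One set of geometries, from B3LYP-D3(BJ)/def2-SVP, serves both levels; all barriers here are electronic energies in the gas phase; for either member a barrier is the height above the separated molecules; at 1.0 kcal/mol or less a gap counts as too close to call.

The barriers at B3LYP-D3(BJ)/def2-SVP are 2.1 kcal/mol for the methylthio member and 13.2 kcal/mol for the chloro member, a gap of 11.1 kcal/mol with the methylthio member as the lower.

At ωB97M-V/def2-TZVP one finds a barrier of 9.8 kcal/mol for the methylthio member and of 21.2 kcal/mol for the chloro member: the two lie 11.4 kcal/mol apart, and the methylthio member has the lower barrier.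

The change from B3LYP-D3(BJ)/def2-SVP to ωB97M-V/def2-TZVP moves the methylthio member's barrier by +7.7 kcal/mol and the chloro member's by +8.0 kcal/mol; taken as the chloro member's barrier less the methylthio member's, the gap is +11.1 kcal/mol at B3LYP-D3(BJ)/def2-SVP and +11.4 kcal/mol at ωB97M-V/def2-TZVP, a move of 0.3 kcal/mol.

Among 299 counted pairs that 216 reactions of the class form, by size, the median move is 7.6 kcal/mol for a barrier and 0.5 kcal/mol for a gap, and eight gaps of ten move by 0.9 kcal/mol or less; of the 196 pairs whose gap is called at B3LYP-D3(BJ)/def2-SVP, the order at ωB97M-V/def2-TZVP is the same in 168, the reverse in none and too close to call in 28; the count takes in this pair too.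

For a further pair of this class, the gap at ωB97M-V/def2-TZVP is usually found within 0.9 kcal/mol of the gap at B3LYP-D3(BJ)/def2-SVP; the barriers themselves move at least twice as far: 7.6 kcal/mol in the median against 0.5 kcal/mol; the 0.9 kcal/mol comes from the spread of the gaps' moves and says nothing of the error of either level.

For this pair the gap's move is 0.3 kcal/mol: within the 0.9 kcal/mol that covers eight cases of ten; the pair's order holds: the methylthio member has the lower barrier at B3LYP-D3(BJ)/def2-SVP and at ωB97M-V/def2-TZVP.

How often such an estimate holds was counted on some computed cases of the class; for further cases it may hold less often.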